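Let us put the drawn structures on the board: `[n:10]1[c:6]([n:8][n:3][c:5](-c2ccc(cc2)C(N[C@H](C(=O)O)/C=C/CCC)=O)[n:11]1)C.[CH:2]1CC[CH:1]=1>>C1[C@H:2]2[C@:5]3(c4ccc(C(N[C@H](C(=O)O)/C=C/CCC)=O)cc4)[N:3]=[N:8][C@@:6](C)([N:10]=[N:11]3)[C@H:1]2C1`. In the six-membered ring of the substrate, C5 carries the aryl ring and C6 carries a methyl group, while N3, N8, N10 and N11 fill the other ring positions. The aryl ring carries an amide carbonyl group para to C5, and the side chain beyond the amide holds a carboxylic acid group and a second alkene. The partner is the cyclobutene, a four-membered ring whose double bond joins C1 and C2.

On the right of the arrow, C5 is bonded to C2 and C6 is bonded to C1, so two bonds form. C2-C1 becomes a single bond, and the four-membered ring stays. C5-N11, C5-N3, N10-C6 and C6-N8 each drop to a single bond. N11-N10 and N8-N3 each rise to a double bond, and both pairs of nitrogens stay in the product.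

Read left to right, the step is a cycloaddition of an alkene to a tetrazine, as far as the bicycle that still holds nitrogen.

What can we say from the drawing? The forecaster was given the structures, the bonds that change, the method and what was asked, but no number. The forecaster reasoned that the four nitrogens would lower the acceptor orbital of the tetrazine. It reasoned that the small ring of the cyclobutene would raise the donor orbital. The forecaster thought that the methyl group on C6 would donate slightly. It argued that losing the attraction between the two bound partners should push the barrier up. From these points the forecaster inferred a value for the barrier.

The forecaster turned next to the two forming bonds. It reasoned that a strongly exothermic step should have long forming bonds at the saddle point. It reasoned that the symmetric cyclobutene would leave any difference between them to the tetrazine substituents. The forecaster thought that the para amide carbonyl group would make C5 somewhat more electrophilic. It thought that the methyl group would deactivate C6 a little. It expected C5-C2 to be slightly shorter than C6-C1.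

Now we turn to the calculation.

OrbMol v2 (a neural network potential) yielded energies and geometries. The potential approximates ωB97M-V with def2-TZVPD. A small network trained on like steps at the potential's target DFT level corrected both geometries and energies.

The scale is gas-phase electronic energy, from the complex of the two partners.

For the climb to the saddle point we write down a 15.1 kcal/mol barrier. The blind guess of 15.0 kcal/mol for the barrier ended up 0.1 kcal/mol too low. The barrier is counted from one conformer and arrangement of the partners, and a lower one may exist.

The energy balance of the step is an energy change of -23.1 kcal/mol between the two end minima. Beside the product on the board we note a C5-C2 distance of 1.55 Å in the path's last minimum and C6-C1 measuring 1.54 Å at the path's end.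

Next come the bonds at the transition state. GFN2-xTB gave charges and Wiberg bond orders. The forming bonds show a C5-C2 bond order of 0.28 in the transition structure and a C6-C1 bond order of 0.32. Between the alkene carbons we read a C2-C1 bond order of 1.52. Around C5 the ring has a C5-N11 bond order of 1.24 and a C5-N3 bond order of 1.22. Around C6 it has an N10-C6 bond order of 1.23 and a C6-N8 bond order of 1.22. Between the nitrogens we find an N11-N10 bond order of 1.54 and an N8-N3 bond order of 1.55.

Now the distances at that same saddle point. The computed structure has C5-C2 of length 2.18 Å in the transition state. The forecast of 2.21 Å for C5-C2 came out 0.03 Å too long. At the methyl-bearing carbon we find C6-C1 at 2.11 Å at the saddle point. The forecast of 2.27 Å for C6-C1 was 0.16 Å too long. The guess that C5-C2 would be the shorter of the two forming bonds did not hold.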